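The bonds that have to be made and broken are named by the atom labels of the reaction `c1cc(C2CCC2)c[n:6]c1.C[C:1](=[O:7])[O:3][OH:5]>>c1cc(C2CCC2)c[n+:6]([O-:5])c1.C[C:1]([OH:7])=[O:3]`. As drawn, from left to right, this step is an oxidation of a pyridine at nitrogen to its N-oxide by a peracid. N6-O5 forms and O5-O3 breaks: O5 passes from O3 to the ring nitrogen N6. H5-O7 forms and O5-H5 breaks: H5 passes from O5 to O7. In the same step, C1-O7 drops to a single bond and O3-C1 rises to a double bond. The pyridine `c1c[n:6]cc(C2CCC2)c1` is a six-membered ring of five carbons and one nitrogen, N6, which has two ring carbons as neighbours and carries no hydrogen. A cyclobutyl group, a four-membered carbon ring joined through one of its carbons, stands on the ring carbon separated from N6 by one further ring carbon. The peracid `C[C:1](=[O:7])[O:3][OH:5]` is peracetic acid: C1 bears a methyl group, a double bond to O7 and a single bond to O3, and O3 is linked to O5, which carries H5. The N-oxide `[O-:5][n+:6]1cccc(C2CCC2)c1` has O5 on N6, drawn with a positive formal charge on N6 and a negative formal charge on O5. In the acetic acid `C[C:1](=[O:3])[OH:7]`, C1 bears O7 as its hydroxyl oxygen and O3 as its carbonyl oxygen. Every barrier here is an electronic energy at B3LYP-D3(BJ)/def2-SVP; the zero of every barrier is the separated molecules; no structure was relaxed in a solvent model: each such model acts on the gas-phase geometries as they are. This step has a barrier of 11.5 kcal/mol in the gas phase and one of 7.2 kcal/mol in a conductor-like polarizable continuum model of acetonitrile; that makes a shift of -4.3 kcal/mol. Across the 56 steps counted in this class, the median of the shifts is -4.6 kcal/mol, and -5.3 kcal/mol to -3.6 kcal/mol is the span of eight in ten; this step, itself counted, lies within that span. As for a further step of this class, the class's rule gives that step's barrier in the conductor-like model of acetonitrile as the one in the gas phase less 4.6 kcal/mol, plus or minus 1.0 kcal/mol, the farthest that the span runs from its median; the margin is on the shift alone, not on how true the continuum model is. This step's barrier by the rule is 11.5 kcal/mol less 4.6 kcal/mol, which is 6.9 kcal/mol; in the conductor-like model of acetonitrile the calculation finds 7.2 kcal/mol, so that 0.3 kcal/mol lies between the two, inside the margin; had nothing been taken off, 4.3 kcal/mol would lie between the two.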